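Notes to self on this one, reading the drawings before touching any energy. One molecule is the diazo compound `CC(=O)[CH:7]=[N+:8]=[N-:3]`. C7 is the diazo carbon: it carries one hydrogen and an acetyl group, and the carbonyl carbon is bonded straight to C7. N8 is the middle nitrogen, drawn with the formal plus charge, and N3 is the terminal nitrogen, drawn with the formal minus charge. The other molecule is the imine `C/[CH:6]=[N:9]/C`. C6 is the imine carbon, with a methyl group and one hydrogen on it, and N9 is the imine nitrogen, with a methyl group of its own.

The whole step as drawn: `CC(=O)[CH:7]=[N+:8]=[N-:3].C/[CH:6]=[N:9]/C>>CC(=O)[C@H:7]1[N:8]=[N:3][N:9](C)[C@H:6]1C`. The step drawn here, read from left to right, is a 1,3-dipolar cycloaddition of a diazo compound to an imine.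

Reading across the arrow, two bonds form, C7-C6 and N3-N9. C7 and N3 are the ends of the three-atom chain C7, N8, N3, and C6 and N9 are the two atoms of the imine double bond. C7-N8 drops to a single bond, and C6-N9 drops to a single bond. The product `CC(=O)[C@H:7]1[N:8]=[N:3][N:9](C)[C@H:6]1C` holds a ring of five atoms. Going round it: C7, N8, N3, N9, C6, and back to C7. On the product side N8 and N3 are joined by a double bond, and the formal charges of the diazo unit are gone. The acetyl group stays on C7, and its carbon-oxygen double bond stands on both sides of the arrow. The methyl groups stay on C6 and N9.

Conventions for these notes: energies are given in electronic energy at B3LYP-D3(BJ)/def2-SVP in the gas phase, unless something else is named, and a barrier is counted from the complex of the two partners. Also, the charges are IAO charges and the bond orders are of Wiberg's kind, in the IAO basis.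

Now the path. The atoms to watch are C7 with C6 and N3 with N9. 26% into the stretch of the path in which the bonds change, the electronic energy at B3LYP-D3(BJ)/def2-SVP in the gas phase stands at 27.5 kcal/mol above the complex of the two partners; C7-C6 is 2.24 Å long (bond order 0.25), N3-N9 is 2.21 Å long (0.21).

Where does the transition state lie along the path? The transition state comes at 39% of the stretch of the path in which the bonds change. Judged by how far the bond changes have come, the transition state is early.

How high does it stand? The climb comes out as a 30.1 kcal/mol barrier in electronic energy above the complex of the two partners at B3LYP-D3(BJ)/def2-SVP in the gas phase, beside a 30.2 kcal/mol barrier in electronic energy above the complex of the two partners at ωB97M-V/def2-TZVP//B3LYP-D3(BJ)/def2-SVP in the gas phase. Along the path the bonds change in one stage.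

Next point, same atoms: C7-C6 and N3-N9. 76% into the stretch of the path in which the bonds change, the electronic energy at B3LYP-D3(BJ)/def2-SVP in the gas phase stands at 8.9 kcal/mol above the complex of the two partners; C7-C6 is 1.60 Å long (bond order 0.92), N3-N9 is 1.67 Å long (0.85).

At 76% of that stretch the path is not yet at its end: the energy there lies 18.5 kcal/mol above the minimum at the product end of the path. For the step as a whole the calculation gives a -9.6 kcal/mol reaction energy in electronic energy between the minima at the two ends of the path at B3LYP-D3(BJ)/def2-SVP in the gas phase.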